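Two bonds have to be made in `CC[C:7](C)=[N+:8]=[N-:9].N#CC[CH:4]=[CH2:3]>>CC[C@@:7]1(C)[N:8]=[N:9][C@H:4](CC#N)[CH2:3]1`: C7-C3 and N9-C4. Nothing has to be broken outright: C7-N8 drops to a single bond and C3-C4 drops to a single bond, while N8-N9 is drawn as a double bond on both sides of the arrow. The step drawn here, read from left to right, is a 1,3-dipolar cycloaddition of a diazo compound to an alkene. The molecule on the left, `CC[C:7](C)=[N+:8]=[N-:9]`, carries a methyl group and an ethyl group on C7, along with the double bond to N8, and that carbon has no hydrogen. N8 stands between C7 and N9 and bears the formal plus charge. N9, the end atom of the chain, bears the formal minus charge and has no other substituent. The molecule on the right, `[CH2:3]=[CH:4]CC#N`, is a terminal alkene. C3 is its methylene end, with two hydrogens and the double bond to C4. C4 bears one hydrogen and a cyanomethyl group, a methylene carrying the cyano group. As drawn, the cyano group and its methylene keep all their bonds, and so do the methyl and ethyl groups on C7. The drawing fixes which ends meet: C7, the carbon with two alkyl groups, is joined to C3, the unsubstituted alkene end, and N9 is joined to C4, the alkene carbon with the substituent. At the saddle point the reacting atoms C7, N8, N9, C4 and C3 form a ring of five atoms. The product, `CC[C@:7]1(C)[CH2:3][C@@H:4](CC#N)[N:9]=[N:8]1`, has a new five-membered ring with a nitrogen-nitrogen double bond in it and no formal charges. C7 now bears the methyl group, the ethyl group, N8 and C3, while C4 bears its hydrogen, the cyanomethyl group, N9 and C3. Both carbons are drawn as stereocentres with a defined configuration. Counted from the separated molecules; in this class two molecules meet at the saddle point; all at B3LYP-D3(BJ)/def2-SVP in the gas phase, the geometries and harmonic frequencies too. Zero-point energy is what a molecule's vibrations keep at absolute zero; a barrier takes in its change from starting point to saddle point. In electronic energy 4.8 kcal/mol, with zero-point energy 6.4 kcal/mol: this reaction's correction comes to +1.6 kcal/mol. 641 reactions of the class are counted: their median correction is +1.6 kcal/mol, and four of five run from +1.2 kcal/mol to +2.0 kcal/mol. For a further reaction of the class: its electronic barrier plus 1.6 kcal/mol, margin 0.4 kcal/mol: enough in at least four of five counted reactions. For this reaction the sum is 6.4 kcal/mol, the computed barrier 6.4 kcal/mol: a gap of 0.0 kcal/mol, inside the margin.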